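In `C=CC[N+:2](=[CH2:8])[O-:4].CC[C:9]#[CH:3]>>C=CC[N:2]1[CH2:8][C:9](CC)=[CH:3][O:4]1`, the bonds that have to be made are C8-C9 and O4-C3, and every pair of atoms joined in the two reactants stays joined in the product. As drawn, from left to right, this step is a 1,3-dipolar cycloaddition of a nitrone to an alkyne.

One reactant is the nitrone. Its nitrogen, N2, carries a formal positive charge and three substituents: O4, which carries the formal negative charge; C8, a methylene carbon joined to N2 by a double bond; and an allyl group. The other reactant is a terminal alkyne, with its triple bond between C9 and C3. C3 is the terminal carbon and bears one hydrogen, while C9 bears an ethyl group.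

The nitrone offers C8 and O4 as its two ends, with N2 between them, and the alkyne offers two neighbouring carbons. The pairing as drawn is specific: the methylene carbon C8 joins C9, the alkyne carbon with the ethyl group, and O4 joins the terminal carbon C3. The reverse pairing, C8 with C3 and O4 with C9, is a different product and is not the reaction drawn here.

C8-N2 drops to a single bond. The triple bond C9-C3 drops to a double bond. The allyl group on N2 and the ethyl group on C9 are drawn alike on both sides of the arrow.

The product holds a new five-membered ring of N2, C8, C9, C3 and O4, with a double bond inside it and both formal charges gone.

Geometries from B3LYP-D3(BJ)/def2-SVP; on them electronic energies in the gas phase, barriers from the separated molecules. The barrier of this step: 9.4 kcal/mol at B3LYP-D3(BJ)/def2-SVP; 13.7 kcal/mol at B3LYP-D3(BJ)/def2-TZVP; the move, +4.3 kcal/mol. In its class, 194 steps computed alike, the same change comes to +4.6 kcal/mol in the median and to between +3.8 kcal/mol and +5.4 kcal/mol in eight of ten: this step lies inside that span. The barrier at B3LYP-D3(BJ)/def2-SVP with the class's median added came within 0.8 kcal/mol of the barrier at B3LYP-D3(BJ)/def2-TZVP in eight of ten or more of these steps: allow for as much on a next step of the class. For this step too the sum came within the allowance: 14.0 kcal/mol, 0.3 kcal/mol from its barrier at B3LYP-D3(BJ)/def2-TZVP.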